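`C[C:7](C)=[CH:8][N+](=O)[O-].CC(C)[C:6](=[O:2])[O:4][OH:3]`

One group is the whole difference between these two reactions: the group on C6 of the peroxy acid is isopropyl in one member and 3,5-difluorophenyl in the other. The isopropyl member, drawn with its reacting atoms labelled, is `C[C:7](C)=[CH:8][N+](=O)[O-].CC(C)[C:6](=[O:2])[O:4][OH:3]>>C[C:7]1(C)[C@@H:8]([N+](=O)[O-])[O:3]1.CC(C)[C:6]([OH:2])=[O:4]`. The 3,5-difluorophenyl member brings `Fc1cc(F)cc([C:6](=[O:2])[O:4][OH:3])c1` to the nitroalkene `C[C:7](C)=[CH:8][N+](=O)[O-]`. Reading the drawing, O3 parts from O4, gives up H3 and bridges C7 and C8, while H3 ends up on O2. So C7-O3, C8-O3 and H3-O2 form, and O3-O4 and O3-H3 break. C7-C8 and C6-O2 drop to single bonds, and C6-O4 rises to a double bond. The product `CC1(C)O[C@@H]1[N+](=O)[O-]` holds a three-membered ring of two carbons and one oxygen.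

Now for where the change sits. The varied group is attached to C6, which keeps all its neighbours. Next door, O2 takes up H3 and O4 lets go of O3. C7 and C8 lie beyond O3, at the far end of the reacting atoms. How high is the barrier with each group? How far does a change on C6 reach into the bonds around O3? Where does each reaction end?

The setting, unless another is named: electronic energy, ωB97M-V/def2-TZVP//B3LYP-D3(BJ)/def2-SVP, the gas phase; a barrier is measured from the separated molecules. For the barrier itself, the calculation finds that going from the 3,5-difluorophenyl member to the isopropyl member raises the barrier in electronic energy above the separated molecules at ωB97M-V/def2-TZVP//B3LYP-D3(BJ)/def2-SVP in the gas phase by 2.8 kcal/mol, from 25.0 kcal/mol to 27.8 kcal/mol.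

Now the transition states. The bond orders are of Wiberg's kind, in the IAO basis and the charges are IAO charges, at B3LYP-D3(BJ)/def2-SVP. The transition state is early in both members. O4 is bonded to C6. The bond to ask about next is O3-O4: how does it stand against the two bonds at H3? At the transition state of the 3,5-difluorophenyl member, O3-O4 is further along than H3-O2, and at the transition state of the 3,5-difluorophenyl member, O3-O4 is further along than O3-H3. At the transition state of the isopropyl member, H3-O2 is less advanced than O3-O4, and at the transition state of the isopropyl member, O3-O4 is further along than O3-H3. Do these shares differ between the two groups? The two members are about the same in the share of its change in bond order that C8-O3 has made, the share of its change in bond order that H3-O2 has made, the share of its change in bond order that O3-H3 has made, the share of its change in bond order that O3-O4 has made, the charge on C7, the charge on C8, the charge on O3, the charge on H3, the charge on O4 and the charge on O2, all at the transition state.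

Then come the bonds from O3 to the alkene carbons. How far has C7-O3 come? The share of its change in bond order that C7-O3 has made at the transition state of the isopropyl member, 41%, is larger than that at the transition state of the 3,5-difluorophenyl member, 32%. Set against its neighbours, at the transition state of the 3,5-difluorophenyl member, C8-O3 and C7-O3 are about equally far along, and at the transition state of the 3,5-difluorophenyl member, O3-H3 is less advanced than C7-O3. C8-O3 is further along than O3-H3 at the transition state of the 3,5-difluorophenyl member. Turning to the other member, C7-O3 is further along than O3-H3 at the transition state of the isopropyl member, and at the transition state of the isopropyl member, C8-O3 is further along than O3-H3. There too, C7-O3 is further along than H3-O2 at the transition state of the isopropyl member, and O3-O4 is further along than C8-O3 at the transition state of the isopropyl member.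

That leaves the end of the reaction. In the calculation, the reaction energy in electronic energy between the separate, relaxed molecules of the two sides at ωB97M-V/def2-TZVP//B3LYP-D3(BJ)/def2-SVP in the gas phase for the 3,5-difluorophenyl member, -53.0 kcal/mol, is lower than that for the isopropyl member, -51.3 kcal/mol.

The calculation carries a second pair of barriers as well, and the barrier in electronic energy above the separated molecules at B3LYP-D3(BJ)/def2-SVP in the gas phase for the 3,5-difluorophenyl member, 14.1 kcal/mol, is lower than that for the isopropyl member, 15.4 kcal/mol.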